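`COC(=O)[C:3]1=[C:7](c2ccco2)[C@@H:9]2O[C@H:4]1[CH:1]=[CH:5]2`

A methyl ester group on C3 and a furan ring on C7 stand right beside the reacting atoms in `COC(=O)[C:3]1=[C:7](c2ccco2)[C@@H:9]2O[C@H:4]1[CH:1]=[CH:5]2>>COC(=O)[c:3]1[c:7](-c2ccco2)[cH:9]o[cH:4]1.[CH:5]#[CH:1]`. The step drawn here, read from left to right, is a retro-Diels-Alder loss of an alkyne from a 7-oxanorbornadiene to a furan.

In the reactant, C3 and C7 are the two carbons of a tetrasubstituted double bond. C3 carries the ester through its carbonyl carbon, and C7 carries the furan ring through the ring carbon next to that ring's oxygen. C4 and C9 are the two bridgeheads, and each bears one hydrogen and one bond to the bridging oxygen. C4 is also bonded to C3 and C1, while C9 is also bonded to C7 and C5. C1 and C5 make up the second double bond of the reactant, and each of them bears one hydrogen and no other group. The six carbons C3, C7, C9, C5, C1 and C4 form a six-membered ring. The oxygen spans this ring and closes two five-membered rings, one through C3 and C7, the other through C1 and C5.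

One molecule becomes two in this step. Two bonds break: C9-C5 and C4-C1, the two single bonds that tie the bridgeheads to the unsubstituted double bond. C1-C5 rises to a triple bond, and that pair of carbons is now acetylene, `C#C`, with one hydrogen on each carbon. C9-C7 rises to a double bond, C3-C4 rises to a double bond, and C7-C3 drops to a single bond. New in `COC(=O)[c:3]1[cH:4]o[cH:9][c:7]1-c1ccco1` is a furan ring made of the old bridging oxygen and C4, C3, C7 and C9, joined directly to the furan ring on C7.

Both barriers count from the reactant at its lowest located minimum, at B3LYP-D3(BJ)/def2-SVP in the gas phase, with geometries and harmonic frequencies of that level; in this class one molecule passes through the saddle point. Zero-point energy is what a molecule's vibrations keep at absolute zero; a barrier takes in its change from starting point to saddle point. A correction of -3.4 kcal/mol leads from 40.0 kcal/mol in electronic energy to 36.6 kcal/mol with zero-point energy. 196 reactions counted for the class: a median correction of -2.9 kcal/mol, four in five between -3.4 kcal/mol and -2.3 kcal/mol. Taking 2.9 kcal/mol off the electronic barrier of each of these reactions gave the one with zero-point energy to within 0.6 kcal/mol in at least four cases in five: the margin to keep. Here: 40.0 kcal/mol less 2.9 kcal/mol leaves 37.1 kcal/mol, against 36.6 kcal/mol computed: 0.5 kcal/mol apart, inside the margin.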